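Start with what you can read off the drawing of `[CH:8]#[N+:1][CH2-:6].O=[N+]([O-])c1cccc([C:7]#[CH:4])c1>>O=[N+]([O-])c1cccc([C:7]2=[CH:4][CH2:6][N:1]=[CH:8]2)c1`. On the left, C8 carries one hydrogen and a triple bond to N1, and N1 is joined to the methylene end C6, which is drawn with the negative charge. In the other reactant, C4 is the terminal carbon of the alkyne, and C7 carries the benzene ring, with the nitro group meta to the alkyne. As drawn, from left to right, this step is a 1,3-dipolar cycloaddition of a nitrile ylide to an alkyne. Which bonds must form? Two of them: C8-C7 and C6-C4. The product holds a five-membered ring.

What would you expect from these structures? The forecaster reasoned that the ylide should pay a small distortion cost. It expected modest bending in the alkyne as well. A low barrier should result, and the forecaster expected the nitro group to lower it further. It expected a strongly downhill reaction as well, since two new sigma bonds should replace two pi bonds.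

Now for the energies. Unless something else is named, barriers are counted from the separated molecules and given in electronic energy, in the gas phase, at ωB97M-V/def2-TZVP//B3LYP-D3(BJ)/def2-SVP. How high is the saddle point, then? The calculation gives a barrier that comes to 8.0 kcal/mol above the separated molecules, in electronic energy at ωB97M-V/def2-TZVP//B3LYP-D3(BJ)/def2-SVP in the gas phase. The blind forecast of 6.0 kcal/mol for the barrier in electronic energy above the separated molecules at ωB97M-V/def2-TZVP//B3LYP-D3(BJ)/def2-SVP in the gas phase was 2.0 kcal/mol too low, which counts as a hit.

But that is only one way of quoting the same saddle point. Count in zero-point energy and you have a barrier that comes to 8.9 kcal/mol above the separated molecules, in electronic energy with zero-point energy at ωB97M-V/def2-TZVP//B3LYP-D3(BJ)/def2-SVP in the gas phase. The next quantity takes the climb to the saddle point and counts in zero-point motion, thermal motion and the pressure-volume term. For this step you get a barrier that comes to 8.5 kcal/mol above the separated molecules, in enthalpy at ωB97M-V/def2-TZVP//B3LYP-D3(BJ)/def2-SVP in the gas phase.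

And free energy? Here you meet a barrier that comes to 19.5 kcal/mol above the separated molecules, in free energy (harmonic, 1 atm) at ωB97M-V/def2-TZVP//B3LYP-D3(BJ)/def2-SVP in the gas phase. At B3LYP-D3(BJ)/def2-SVP in the gas phase, free energy (harmonic, 1 atm) in place of electronic energy raises the barrier, counted from the separated molecules, by 11.5 kcal/mol. Change the treatment of the low modes and the step shows a barrier that comes to 20.7 kcal/mol above the separated molecules, in free energy (low modes after Grimme, 1 atm) at ωB97M-V/def2-TZVP//B3LYP-D3(BJ)/def2-SVP in the gas phase. Now switch the standard state. The harmonic treatment gives a barrier that comes to 17.6 kcal/mol above the separated molecules, in free energy (harmonic, 1 M) at ωB97M-V/def2-TZVP//B3LYP-D3(BJ)/def2-SVP in the gas phase, and the Grimme treatment gives a barrier that comes to 18.8 kcal/mol above the separated molecules, in free energy (low modes after Grimme, 1 M) at ωB97M-V/def2-TZVP//B3LYP-D3(BJ)/def2-SVP in the gas phase.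

Where does the step lead? The path has a reaction energy of -92.2 kcal/mol between the minima at the two ends of the path, in electronic energy at ωB97M-V/def2-TZVP//B3LYP-D3(BJ)/def2-SVP in the gas phase. The geometry method gives a reaction energy of -88.0 kcal/mol between the minima at the two ends of the path, in electronic energy at B3LYP-D3(BJ)/def2-SVP in the gas phase. The two sides show a reaction energy of -95.4 kcal/mol between the separate, relaxed molecules of the two sides, in electronic energy at ωB97M-V/def2-TZVP//B3LYP-D3(BJ)/def2-SVP in the gas phase. The blind forecast of -70.0 kcal/mol for the reaction energy in electronic energy between the separate, relaxed molecules of the two sides at ωB97M-V/def2-TZVP//B3LYP-D3(BJ)/def2-SVP in the gas phase was 25.4 kcal/mol too high.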